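The two partners are `Cl[C:3]1=[CH:2]C[CH:6]=[CH:4]1` and `COC(=O)[CH:9]=[CH2:1]`. The first is a five-membered ring in which the chlorine stands on C3. C3 is double-bonded to C2, C2 is joined through the ring methylene to C6, C6 is double-bonded to C4, and C4 is bonded to C3. C2 and C6 are the two ends of the diene, C3 and C4 are its inner carbons, and the chlorine therefore stands on an inner carbon next to C2. In the second partner the ester group stands on C9, and C1 is the methylene end of the double bond C1-C9.

Either end of the dienophile can meet either end of the diene. On the para paths C2-C1 and C6-C9 form; on the meta paths C2-C9 and C6-C1 form. On every path C1-C9, C2-C3 and C4-C6 drop to single bonds, and C3-C4 rises to a double bond. Each pair divides again by name, with the same bonds changing, and four products can be drawn: endo para `COC(=O)[C@H]1C[C@@H]2C[C@H]1C=C2Cl`, exo para `COC(=O)[C@H]1C[C@H]2C[C@@H]1C=C2Cl`, endo meta `COC(=O)[C@@H]1C[C@@H]2C=C(Cl)[C@H]1C2` and exo meta `COC(=O)[C@H]1C[C@@H]2C=C(Cl)[C@H]1C2`. At each transition state the reacting atoms form a ring of six atoms.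

From the structures, the forecaster reasoned that the arrangement placing C9 away from the chlorine would be favoured. The forecaster expected that the para paths would lie below the meta paths. The forecaster argued that the ester carbonyl would interact with the developing diene system in the endo approach, and that endo would lie below exo for each regiochemistry. The forecaster expected that endo para would come lowest, then endo meta, then exo para, with exo meta highest.

What follows is electronic energy at ωB97M-V/def2-TZVP on geometries from B3LYP-D3(BJ)/def2-SVP in the gas phase wherever nothing else is named, with each barrier counted from the separated molecules. Now the four barriers. The blind forecast that the barriers would rise in the order the endo para path, the endo meta path, the exo para path and the exo meta path stays open: the calculation does not settle it: in rising order of the barrier in electronic energy above the separated molecules at ωB97M-V/def2-TZVP//B3LYP-D3(BJ)/def2-SVP in the gas phase: the exo para path, 12.0 kcal/mol, and the endo para path, 12.2 kcal/mol, and the endo meta path, 12.6 kcal/mol, and the exo meta path, 12.9 kcal/mol, about the same.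

The geometries of the four saddle points come next. Bond orders are Wiberg bond orders in the IAO basis, at B3LYP-D3(BJ)/def2-SVP. Take the endo para path: C2-C1 at the transition state of the endo para path, 2.07 Å, is shorter than C6-C9, 2.44 Å. In terms of bond order, C2-C1 stands at 46% of its change in bond order at the transition state of the endo para path, while C6-C9 stands at 27% of its change in bond order. At the transition state of the endo para path, C6-C9 is less advanced than C2-C1.

The exo para path gives the corresponding picture in its own numbers. C6-C9 at the transition state of the exo para path, 2.43 Å, is longer than C2-C1, 2.07 Å. Its bond orders place the two bonds as follows: C2-C1 stands at 46% of its change in bond order at the transition state of the exo para path, while C6-C9 stands at 28% of its change in bond order. At the transition state of the exo para path, C6-C9 is less advanced than C2-C1.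

On the meta side the pairing of the ends is exchanged: C2 meets C9, and C6 meets C1. C2-C9 at the transition state of the endo meta path, 2.37 Å, is longer than C6-C1, 2.10 Å. For this endo structure, C2-C9 stands at 31% of its change in bond order at the transition state of the endo meta path, while C6-C1 stands at 45% of its change in bond order. The exo partner has its own pair of distances. C6-C1 at the transition state of the exo meta path, 2.13 Å, is shorter than C2-C9, 2.34 Å. Here C2-C9 stands at 32% of its change in bond order at the transition state of the exo meta path, while C6-C1 stands at 44% of its change in bond order. The transition state is early in all four paths.

Back to the energies, and to the para pair. The barrier in electronic energy above the separated molecules at ωB97M-V/def2-TZVP//B3LYP-D3(BJ)/def2-SVP in the gas phase of the exo para path and that of the endo para path lie 0.2 kcal/mol apart, which counts as about the same. The exo para path and the endo para path lie too close to name a winner. The four paths show a range of 0.9 kcal/mol between the lowest and the highest value of the barrier in electronic energy above the separated molecules at ωB97M-V/def2-TZVP//B3LYP-D3(BJ)/def2-SVP in the gas phase in the series.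

Beyond the saddle points lie the four products. In rising order of the reaction energy in electronic energy between the separate, relaxed molecules of the two sides at ωB97M-V/def2-TZVP//B3LYP-D3(BJ)/def2-SVP in the gas phase: the endo meta path, -31.7 kcal/mol, and the exo para path, -31.7 kcal/mol, and the exo meta path, -31.5 kcal/mol, and the endo para path, -31.4 kcal/mol, about the same.

A second set of barriers comes from the geometry calculations themselves. The endo para path has a 6.2 kcal/mol barrier in electronic energy above the separated molecules at B3LYP-D3(BJ)/def2-SVP in the gas phase on the endo para path. The exo para path has a 5.6 kcal/mol barrier in electronic energy above the separated molecules at B3LYP-D3(BJ)/def2-SVP in the gas phase on the exo para path. The endo meta path has a 6.3 kcal/mol barrier in electronic energy above the separated molecules at B3LYP-D3(BJ)/def2-SVP in the gas phase on the endo meta path. The exo meta path has a 6.7 kcal/mol barrier in electronic energy above the separated molecules at B3LYP-D3(BJ)/def2-SVP in the gas phase on the exo meta path.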